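I begin with what stays put on both sides of this step: the naphthoquinone with its hydroxy groups, the sulfur on that ring, and the carbon carrying the methyl group. Those parts are spectators here, and I set them aside. Now I look at the whole step.

`[Au+:5]<-1(<-[P:6](C)(C)C)<-[C:4](#[CH:2]1)CN[C:1]([C@@H](C)SC1=CC(c2c(O)ccc(c2C1=O)O)=O)=[O:3]>>[Au:5](<-[P:6](C)(C)C)/[CH:2]=[C:4]1\C[NH+]=[C:1]([C@H](SC2=CC(=O)c3c(O)ccc(O)c3C2=O)C)[O:3]1`

OrbMol v2 (a neural network potential) supplied the energies and geometries. I read the metal first. At the start Au5 holds trimethylphosphine. Au5 also holds C2 and C4 side-on, and those carbons form the alkyne at the end of the chain. C2 carries a hydrogen. C4 carries a methylene carbon, that carbon carries the amide nitrogen, and C1 holds O3 as the amide carbonyl. What happens here is the attack of an amide oxygen on an alkyne bound to gold. In the drawing C4-O3 forms, and Au5-C4 breaks.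

In the end structure a ring runs through C4, O3, C1, the nitrogen and the methylene carbon. The nitrogen there carries a hydrogen and the positive sign, and Au5 sits on C2 as a vinyl gold. The whole is a cation with one charge, computed without a counterion.

Now I ask what the drawing leaves open. How far has O3 reached toward C4 at the top of the path? Does gold leave C4 early or late? Does gold tighten on C2 along the way? Has the alkyne begun to turn into an alkene by the top? Does the amide carbonyl loosen as O3 attacks? What about the angles at the metal? How tall is the barrier, and does the step end downhill?

I take the forming contact first. C4-O3 is 1.95 Å at the transition state and 1.47 Å in the second minimum. At the transition state Au5-C4 measures 2.85 Å; it is 2.37 Å in the first minimum and 3.02 Å in the second minimum. At the transition state Au5-C2 is 2.11 Å; it is 2.23 Å in the first minimum and 2.06 Å in the second minimum. I turn to the carbon frame. C2-C4 runs from 1.22 Å in the first minimum to 1.26 Å in the transition state and to 1.31 Å in the second minimum. O3-C1 is 1.21 Å in the first minimum, 1.24 Å at the transition state and 1.29 Å in the second minimum. Then I read the angles. The angle Au5-C2-C4 moves from 81° in the first minimum to 113° at the saddle point and to 126° in the second minimum. The angle P6-Au5-C2 passes from 170° in the transition state to 178° in the second minimum.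

OrbMol v2 was fitted to ωB97M-V/def2-TZVPD; a small network taught at this level on similar steps corrected the electronic energies. I come to the energies now. Counting starts at the starting minimum, in gas-phase electronic energy. The path climbs to a saddle point 10.0 kcal/mol above the start. The path was followed from one starting conformer. The step ends 1.7 kcal/mol below its start. That same saddle costs 11.7 kcal/mol for the reverse step. I stop at this step, with the ring shut and gold on C2. Just this one step of the cycle was computed.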